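`COC(=O)[C:6]1=[C:3](C(=O)C(F)(F)F)[C@@H:8]2O[C@H:9]1[CH:7]=[CH:2]2`

The bonds to look at are C8-C2 and C9-C7, in `COC(=O)[C:6]1=[C:3](C(=O)C(F)(F)F)[C@@H:8]2O[C@H:9]1[CH:7]=[CH:2]2>>COC(=O)[c:6]1[c:3](C(=O)C(F)(F)F)[cH:8]o[cH:9]1.[CH:2]#[CH:7]`. As drawn, from left to right, this step is a retro-Diels-Alder loss of an alkyne from a 7-oxanorbornadiene to a furan.

The left side is one bicyclic molecule, `COC(=O)[C:6]1=[C:3](C(=O)C(F)(F)F)[C@H:8]2[CH:2]=[CH:7][C@@H:9]1O2`. A six-membered carbon ring runs through C6, C3, C8, C2, C7 and C9, and one oxygen atom bridges C8 and C9 across that ring. The ring holds two carbon-carbon double bonds, C3-C6 and C7-C2. The right side is two molecules: the furan `COC(=O)c1cocc1C(=O)C(F)(F)F` and the alkyne `C#C`.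

C8-C2 breaks and C9-C7 breaks. These are the two bonds gone on the product side, and that side has no new bond between atoms that were unbonded on the left. The other changes lie in bonds already present. C3-C6 drops to a single bond, while C8-C3 and C6-C9 each rise to a double bond. C7-C2 rises to a triple bond, and its two carbons make up the alkyne, each with one hydrogen. The furan ring has five atoms: the oxygen, C8, C3, C6 and C9.

C8 and C9 each carry one hydrogen and each is bound to the bridging oxygen. Both are stereocentres on the left side, and the right side has none. C6 carries the methyl ester group. C3, its direct neighbour, carries a ketone carbonyl that ends in a trifluoromethyl group.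

Reaction energies are differences between the separate, relaxed molecules of the two sides; the two levels differ in how the energy is computed, not in the structures: the geometries are those of B3LYP-D3(BJ)/def2-SVP; electronic energies in the gas phase are used throughout. At B3LYP/def2-SVP this step's reaction energy is 9.1 kcal/mol; at B3LYP-D3(BJ)/def2-SVP it is 15.1 kcal/mol: a shift of +6.0 kcal/mol. Over 242 counted steps of this class, the median shift is +7.0 kcal/mol and eight of ten fall between +5.5 kcal/mol and +10.2 kcal/mol; this step, one of those counted, lies inside that span. As to a further step of the class, add 7.0 kcal/mol to its reaction energy at B3LYP/def2-SVP to estimate the one at B3LYP-D3(BJ)/def2-SVP, usually to within 3.2 kcal/mol, as far as that span reaches from the median; the margin is on the shift between the two levels alone, not on how accurate either level is. Worked on this step, 9.1 kcal/mol plus 7.0 kcal/mol makes 16.1 kcal/mol; at B3LYP-D3(BJ)/def2-SVP the calculation gives 15.1 kcal/mol, a gap of 1.0 kcal/mol, inside the margin.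

How often such an estimate holds was counted on some computed cases of the class; for further cases it may hold less often.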